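`N[C:3]1=[C:1](O)C[CH:8]=[N:9]O1`

Which bonds change between the labelled atoms, and what is new in the product, when the ring with an amino group on C3 and a hydroxyl group on C1 reacts as drawn in `N[C:3]1=[C:1](O)C[CH:8]=[N:9]O1>>N[C@:3]12O[N:9]1[C@H:8]1C[C@:1]12O`?

A class here gathers steps in which the same bonds change; in this step a carbon-carbon bond forms, a carbon-nitrogen bond forms, a carbon-carbon double bond becomes a single bond and a carbon-nitrogen double bond becomes a single bond; its fellow members are steps that start from one molecule, from a public data set, recomputed here. Membership goes by the changing bonds and by which of them share an atom, not by what else the molecule bears; the largest member has 9 non-hydrogen atoms.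

The reactant is a six-membered ring of C3, C1, a methylene carbon, C8, N9 and one oxygen, and that oxygen links N9 to C3. C3 carries the amino group and the ring oxygen, and its double bond runs to C1. C1 carries the hydroxyl group and the methylene carbon. C8 carries one hydrogen and the same methylene carbon, and its double bond runs to N9, whose other neighbour is the ring oxygen. Two bonds form, C1-C8 and C3-N9. C3-C1 drops to a single bond, and C8-N9 drops to a single bond. At the saddle point C1, C3, N9 and C8 make a ring of four atoms. New in the product are two three-membered rings, one of C3, N9 and the oxygen, the other of C1, C8 and the methylene carbon. C3 now bears the amino group, the oxygen, C1 and N9; C1 bears the hydroxyl group, the methylene carbon, C3 and C8.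

In this class one molecule passes through the saddle point; level, geometries and harmonic frequencies: B3LYP-D3(BJ)/def2-SVP, gas phase; both barriers count from the minimum at the reactant end of the path. Zero-point energy is what a molecule's vibrations keep at absolute zero; a barrier takes in its change from starting point to saddle point. With zero-point energy the barrier of this step reads 72.5 kcal/mol, in electronic energy 75.0 kcal/mol: they differ by the correction, -2.5 kcal/mol. Counted over 77 of the class's steps, the correction has a median of -1.9 kcal/mol; the middle four fifths reach from -2.8 kcal/mol to -0.5 kcal/mol; the step told here lies inside that range. The rule to carry over: electronic barrier less 1.9 kcal/mol gives the barrier with zero-point energy, within 1.4 kcal/mol for at least four in five counted steps. The rule's answer for this step is 73.1 kcal/mol, the calculated barrier 72.5 kcal/mol; they part by 0.6 kcal/mol: inside the margin.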